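`C[CH:7]=[N+:3]=[N-:2].c1ccc([C:6]#[CH:8])nc1`

Five atoms, C7, N3, N2, C6 and C8, make up the ring in which the bonds change at the transition state. The reaction as drawn is `C[CH:7]=[N+:3]=[N-:2].c1ccc([C:6]#[CH:8])nc1>>C[C@H:7]1[N:3]=[N:2][C:6](c2ccccn2)=[CH:8]1`. The step drawn here, read from left to right, is a 1,3-dipolar cycloaddition of a diazo compound to an alkyne. C7 carries the methyl group and one hydrogen, and N2 is the terminal nitrogen of the diazo unit. C8 is the terminal carbon of the alkyne, and C6 bears the pyridine ring. Two bonds form, C7-C8 and N2-C6. C7-N3 drops to a single bond, and C8-C6 is drawn triple on the left and double on the right.

How high is the barrier of this step? In which kind of energy is it quoted, and from which starting point is it counted? One saddle point answers to several numbers, all of them correct. What follows is electronic energy at ωB97M-V/def2-TZVP on geometries from B3LYP-D3(BJ)/def2-SVP in the gas phase, with each barrier counted from the separated molecules, wherever nothing else is named. The saddle point carries a barrier of 12.7 kcal/mol at ωB97M-V/def2-TZVP//B3LYP-D3(BJ)/def2-SVP in the gas phase, in electronic energy, above the separated molecules.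

What does each further kind of energy give? Zero-point energy comes in at the next stage of the account, with a barrier of 13.7 kcal/mol at ωB97M-V/def2-TZVP//B3LYP-D3(BJ)/def2-SVP in the gas phase, in electronic energy with zero-point energy, above the separated molecules. Enthalpy brings a barrier of 13.2 kcal/mol at ωB97M-V/def2-TZVP//B3LYP-D3(BJ)/def2-SVP in the gas phase, in enthalpy, above the separated molecules. The passage to free energy brings a barrier of 25.6 kcal/mol at ωB97M-V/def2-TZVP//B3LYP-D3(BJ)/def2-SVP in the gas phase, in free energy (harmonic, 1 atm), above the separated molecules. The treatment of low modes after Grimme gives each vibration an entropy between that of a harmonic oscillator and that of a free rotor, closer to the rotor the softer the vibration, while zero-point energy and enthalpy stay harmonic. Treated in that way, the saddle point carries a barrier of 26.5 kcal/mol at ωB97M-V/def2-TZVP//B3LYP-D3(BJ)/def2-SVP in the gas phase, in free energy (low modes after Grimme, 1 atm), above the separated molecules. The standard state is the remaining choice, and the molar one gives a barrier of 23.7 kcal/mol at ωB97M-V/def2-TZVP//B3LYP-D3(BJ)/def2-SVP in the gas phase, in free energy (harmonic, 1 M), above the separated molecules with harmonic modes and a barrier of 24.6 kcal/mol at ωB97M-V/def2-TZVP//B3LYP-D3(BJ)/def2-SVP in the gas phase, in free energy (low modes after Grimme, 1 M), above the separated molecules with the treatment after Grimme.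

From where is the barrier counted? Two reactants offer two starting points, the separated molecules and the complex that they form. The second of these gives a barrier of 15.9 kcal/mol at ωB97M-V/def2-TZVP//B3LYP-D3(BJ)/def2-SVP in the gas phase, in electronic energy, above the complex of the two partners. In free energy the same zero gives a barrier of 18.4 kcal/mol at ωB97M-V/def2-TZVP//B3LYP-D3(BJ)/def2-SVP in the gas phase, in free energy (low modes after Grimme, 1 M), above the complex of the two partners. Counted from the complex of the two partners the barrier in electronic energy at B3LYP-D3(BJ)/def2-SVP in the gas phase is 4.6 kcal/mol higher than counted from the separated molecules. The depth of the complex is no sharp number here: in a double-zeta basis close partners borrow each other's basis functions, and that lowers both the complex and the transition state by a few kcal/mol against the separated molecules.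

Where does the step lead? The path ends at the five-membered ring of the product. The step shows a -50.5 kcal/mol reaction energy at B3LYP-D3(BJ)/def2-SVP in the gas phase, in electronic energy, between the minima at the two ends of the path. It also shows a -55.0 kcal/mol reaction energy at ωB97M-V/def2-TZVP//B3LYP-D3(BJ)/def2-SVP in the gas phase, in electronic energy, between the minima at the two ends of the path.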